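Which bonds have to be made and broken in `Cl[C:8]1=[CH:2][CH2:6][CH2:12][CH:9]=[CH:1]1.N#C/[CH:11]=[CH:10]\C#N>>Cl[c:8]1[cH:2][cH:6][cH:12][cH:9][cH:1]1.N#C[CH2:11][CH2:10]C#N`, and what does the calculation say of this step and of its class?

The step drawn here, read from left to right, is a transfer of two hydrogens from a dihydroarene to an alkene, drawn as one step.

Two bonds have to be made, H6-C11 and H12-C10, and two have to be broken, H6-C6 and C12-H12. H6 passes from C6 to C11, and H12 passes from C12 to C10. On the left stand two molecules. The first, `Cl[C:8]1=[CH:2][CH2:6][CH2:12][CH:9]=[CH:1]1`, is a chlorocyclohexadiene, a ring of six carbons. In it, C8 carries the chlorine and is double-bonded to C2, C1 is double-bonded to C9, and a single bond joins C8 to C1. C6 and C12 are neighbouring methylene carbons, each with one further hydrogen beside the one that moves. The second, `N#C/[CH:11]=[CH:10]\C#N`, is the cis form of butenedinitrile: a double bond joins C11 to C10, each of these carbons bears one cyano group and one hydrogen, and the two cyano groups stand on the same side. On the right stand chlorobenzene, `Cl[c:8]1[cH:2][cH:6][cH:12][cH:9][cH:1]1`, and butanedinitrile, `N#C[CH2:11][CH2:10]C#N`. The ring of chlorobenzene is a benzene ring in which C6 and C12 each bear one hydrogen, and C6-C12, C6-C2, C12-C9 and C1-C8 gain double-bond character. In butanedinitrile, C11-C10 drops to a single bond, and C11 and C10 each hold two hydrogens and one cyano group.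

By reaction energy is meant the difference between the separate, relaxed molecules of the two sides; electronic energies in the gas phase are used throughout; only the level of the energy changes: the geometries are those of B3LYP-D3(BJ)/def2-SVP. This step's reaction energy is -40.4 kcal/mol at M06-2X/def2-TZVP and -39.8 kcal/mol at ωB97M-V/def2-TZVP, a shift of +0.6 kcal/mol. Among the 42 steps counted for this class, the median shift is +0.6 kcal/mol and eight of ten fall between +0.4 kcal/mol and +0.8 kcal/mol; among those counted, this step lies inside that span. For a further step in this class, add 0.6 kcal/mol to its reaction energy at M06-2X/def2-TZVP to estimate the one at ωB97M-V/def2-TZVP; the margin is 0.2 kcal/mol, that span's farthest reach from its median; what the margin covers is the shift's spread among the counted steps, not the error of either level. Worked on this step, -40.4 kcal/mol plus 0.6 kcal/mol makes -39.8 kcal/mol: the value at ωB97M-V/def2-TZVP, to the tenth.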